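In `OC[CH:4]=[O:3].C[CH:7](C)[CH2:8][OH:5]>>C[CH:7](C)[CH:4](CO)[OH:3].[O:5]=[CH2:8]`, two bonds have to be made, C7-C4 and H5-O3, and two have to be broken, C7-C8 and O5-H5. The aldehyde `[O:3]=[CH:4]CO` offers its carbonyl carbon C4, which bears O3 and a hydroxymethyl group. The alcohol `C[CH:7](C)[CH2:8][OH:5]` offers the branched carbon C7, which bears two methyl groups and is bonded to C8, and the hydroxyl group O5-H5 on C8. Read off the drawn structures, the alcohol gives up two things: the hydrogen H5 goes from O5 to O3, and the carbon C7, with its two methyl groups, goes from C8 to C4. Of the alcohol, C8 and O5 remain as `[CH2:8]=[O:5]`, in which C8-O5 rises to a double bond. On the other side, C4-O3 drops to a single bond, and C4 and O3 end up in the diol `C[CH:7](C)[CH:4]([OH:3])CO`, with a new hydroxyl group on C4. At the transition state, C7, C8, O5, H5, O3 and C4 form a ring of six atoms.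

Several questions are open. How high is the barrier for this exchange? Where along the path does the transition state lie? Do the bonds change together or one after the other? And which of them has come furthest at the transition state?

Two conventions come in at this point. The level is B3LYP-D3(BJ)/def2-SVP in the gas phase and the energies are given in electronic energy, unless something else is named; a barrier is counted from the complex of the two partners. By bond order is meant the Wiberg bond order in the IAO basis, by charge the IAO charge.

Following the path from the reactant end, the atoms to watch are C7 and H5: C7 has C8 and C4 as its two partners, H5 has O5 and O3. A point on the climb gives the distances and bond orders of all these contacts in one view. 26% into the stretch of the path in which the bonds change, the electronic energy at B3LYP-D3(BJ)/def2-SVP in the gas phase stands at 59.1 kcal/mol above the complex of the two partners; C7-C4 is 2.56 Å long (bond order 0.05), H5-O3 is 1.49 Å long (0.17), C7-C8 is 1.93 Å long (0.86), O5-H5 is 0.99 Å long (0.70).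

The next thing to look at is the top of the climb. The transition state comes at 53% of the stretch of the path in which the bonds change, and judged by how far the bond changes have come, the transition state is central. How much energy does it take to reach this saddle point? The calculation finds a barrier in electronic energy above the complex of the two partners at B3LYP-D3(BJ)/def2-SVP in the gas phase that comes to 79.3 kcal/mol, beside a barrier in electronic energy above the complex of the two partners at ωB97M-V/def2-TZVP//B3LYP-D3(BJ)/def2-SVP in the gas phase that comes to 85.0 kcal/mol.

Now the question of sequence. Along the path the bonds change in one stage. Bond by bond, H5-O3 reaches half of its change at 46% of the stretch of the path in which the bonds change, and O5-H5 reaches half of its change at 46% of that stretch. For the two carbon-carbon bonds, C7-C8 reaches half of its change at 51% of that stretch, and C7-C4 reaches half of its change at 63% of that stretch.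

At the saddle point itself, the two bonds to H5 are the ones to compare, with each other and with the bonds at C7. At the transition state, O5-H5 and H5-O3 are about equally far along. Against the breaking carbon-carbon bond, O5-H5 is further along than C7-C8 at the transition state, and at the transition state, C7-C8 is less advanced than H5-O3. Against the forming carbon-carbon bond, at the transition state, O5-H5 is further along than C7-C4, and H5-O3 is further along than C7-C4 at the transition state.

One more point of the path lies beyond the saddle point. There, the contacts to read are once more C7-C4 and H5-O3, beside C7-C8 and O5-H5. 99% into the stretch of the path in which the bonds change, the electronic energy at B3LYP-D3(BJ)/def2-SVP in the gas phase stands at 51.5 kcal/mol above the complex of the two partners; C7-C4 is 1.85 Å long (bond order 0.84), H5-O3 is 0.97 Å long (0.79), C7-C8 is 2.49 Å long (0.07), O5-H5 is 1.74 Å long (0.07). The point at 99% of that stretch is not the path's end: its energy stands 41.7 kcal/mol above the minimum at the product end of the path. The step as a whole carries a 9.8 kcal/mol reaction energy in electronic energy between the minima at the two ends of the path at B3LYP-D3(BJ)/def2-SVP in the gas phase.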